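Which bonds are made and which are broken in `CC(C)Oc1ccc(-[n:6]2[n:8][n:4][c:3](C)[n:9]2)cc1>>CC(C)Oc1ccc([N-:6][N+:9]#[C:3]C)cc1.[N:4]#[N:8]`?

Nothing has to be made between atoms that start apart, and two bonds have to break, C3-N4 and N6-N8. The step drawn here, read from left to right, is a loss of dinitrogen from a 2,5-disubstituted tetrazole to a nitrile imine.

Start with the reactant, `C[c:3]1[n:4][n:8][n:6](-c2ccc(OC(C)C)cc2)[n:9]1`. It is one molecule built on a five-membered ring of four nitrogen atoms and one carbon atom. Going round that ring, N6 is bonded to N8, N8 to N4, N4 to C3, C3 to N9, and N9 back to N6. C3 carries a methyl group. N6 carries a benzene ring, and that benzene ring has an isopropoxy group on the carbon opposite N6. N4, N8 and N9 carry no substituent.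

Now look at where the two breaks lie. Each one cuts a member of the N8 and N4 pair from its neighbour in the ring: N4 from C3, and N8 from N6. N9 is the one ring nitrogen that keeps both of its neighbours, N6 and C3.

One molecule goes in and two come out. N8 and N4 leave as `[N:4]#[N:8]`, and N8-N4 is its triple bond. The other product, `C[C:3]#[N+:9][N-:6]c1ccc(OC(C)C)cc1`, has an open chain of N6, N9 and C3 where the ring stood. In that chain C3-N9 is a triple bond, with the methyl group on C3 and a positive formal charge on N9. N6 bears the benzene ring and a negative formal charge. The two formal charges cancel, and the reactant as drawn has none.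

Electronic energies in the gas phase, barriers from the minimum at the reactant end of the path; both levels on geometries from B3LYP-D3(BJ)/def2-SVP. +1.2 kcal/mol: by so much this step's barrier moves from M06-2X/def2-TZVP, 46.8 kcal/mol, to ωB97M-V/def2-TZVP, 48.0 kcal/mol. Eight of ten of the 40 steps of its class computed alike show a move between +0.4 kcal/mol and +1.5 kcal/mol, with a median of +1.3 kcal/mol: this step lies inside that span. What to allow for on a next step of this class computed alike: 0.9 kcal/mol around the barrier at M06-2X/def2-TZVP with the class's median added, as in eight of ten or more of these steps. This step's own sum, 48.1 kcal/mol, misses its barrier at ωB97M-V/def2-TZVP by 0.1 kcal/mol: within the allowance.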